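How close did a forecast made from the structures alone come to the calculated transition state of this step?

Start with what the forecaster had in front of it. It could see the structures and which bonds change; every number of the calculation stayed hidden from it. The reaction as drawn is `O=[N+]([O-])c1cccc([C:9]([CH:2]=[C:7]=[O:5])=[O:6])c1.C[C:4]#[CH:8]>>C[c:4]1[o:6][c:9](-c2cccc([N+](=O)[O-])c2)[cH:2][c:7](=[O:5])[cH:8]1`. As drawn, from left to right, this step is a [4+2] cycloaddition of an alpha-oxoketene with an alkyne to a 4H-pyran-4-one. Partner A is `[O:5]=[C:7]=[CH:2][C:9](=[O:6])c1cccc([N+](=O)[O-])c1`, which bears C2, O5, O6, C7 and C9, and partner B is `[CH:8]#[C:4]C`, which bears C4 and C8.

Let us read those structures. In partner A, C7 is the middle carbon of the ketene, double-bonded to O5 and to C2. C2 is joined to C9, which carries the carbonyl oxygen O6 and the aryl ring with its nitro group. In partner B, C8 is the terminal alkyne carbon, and C4 carries the methyl group. The bonds that form are C7-C8 and O6-C4. The product carries a six-membered ring with one oxygen in it.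

From these structures the forecaster reasoned that C7 would be the most electrophilic site of partner A. It reasoned that the nitroaryl group on C9 would sharpen that electrophilicity. The forecaster thought that C8 should be the more nucleophilic alkyne end, because bonding there would leave positive character on C4, and it expected the methyl group to stabilize that character. The forecaster concluded that C7-C8 would lead, with O6-C4 closing late. It expected the first distance to be fairly short at the saddle point and the second to be still long. On the barrier, the forecaster argued that an alkyne would be a sluggish partner, and it expected the nitro group and the ketene carbon to offset part of that cost. The forecaster guessed a figure for the barrier above the complex of the two partners. The forecaster judged that the transition state should be central overall, with one bond ahead of the other in a strongly downhill reaction.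

Now take the optimised saddle point, which has a single imaginary frequency of 410i cm-1. At the new bond to the alkyne terminus, the structure shows a C7-C8 distance of 1.95 Å at the transition state, and the forecast of 2.10 Å for C7-C8 was 0.15 Å too long, which counts as a hit. The oxygen side of the ring has an O6-C4 distance of 2.37 Å; the forecast of 2.75 Å for O6-C4 was 0.38 Å too long. At the other end of the path come a C7-C8 distance of 1.47 Å at the product end of the path and an O6-C4 distance of 1.36 Å.

The charges are IAO charges and the bond orders are of Wiberg's kind, in the IAO basis, at B3LYP-D3(BJ)/def2-SVP. With that settled, how far have the two forming bonds come? The structure has C7-C8 with a bond order of 0.41 at the transition state and O6-C4 with a bond order of 0.11. C7-C8 stands at 38% of its change in bond order, and O6-C4 stands at 10% of its change in bond order. For the pair, the two forming bonds have made 24% of their change in bond order on average. The blind forecast that the transition state would be central does not hold: the saddle point is early. The same structure has a synchronicity of 0.42 at the transition state. Along the path O6-C4 lags behind C7-C8, and along the path the bonds change in one stage. The atoms of partner A carry C9-C2 with a bond order of 1.22 at the transition state, C2-C7 with a bond order of 1.41 and O6-C9 with a bond order of 1.60. The old triple bond of partner B has C4-C8 with a bond order of 2.43.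

On the orbitals, the gap from the HOMO of partner B to the LUMO of partner A at B3LYP-D3(BJ)/def2-SVP, 4.5 eV, is smaller than the gap from the HOMO of partner A to the LUMO of partner B at B3LYP-D3(BJ)/def2-SVP, 8.8 eV. Between the partners at the saddle point, partner B has given up 0.25 e of charge at the transition state, and partner A has taken up 0.25 e of charge at the transition state.

Energies come next, and unless something else is named, an energy here is an electronic energy at ωB97M-V/def2-TZVP on geometries from B3LYP-D3(BJ)/def2-SVP in the gas phase, and a barrier is counted from the complex of the two partners. Shaping the partners for the saddle point has a price: the electronic distortion energy of partner A at B3LYP-D3(BJ)/def2-SVP in the gas phase, 20.0 kcal/mol, is larger than that of partner B, 8.9 kcal/mol. Against that cost stands an electronic interaction energy of -17.1 kcal/mol between the two distorted partners at the transition state at B3LYP-D3(BJ)/def2-SVP in the gas phase. The 20.0 kcal/mol of electronic energy to distort partner A, the 8.9 kcal/mol of electronic energy to distort partner B and the electronic interaction energy of -17.1 kcal/mol between them add up to the barrier of 11.8 kcal/mol in electronic energy above the separated molecules at B3LYP-D3(BJ)/def2-SVP in the gas phase. The step as a whole comes with a -52.1 kcal/mol reaction energy in electronic energy between the minima at the two ends of the path at ωB97M-V/def2-TZVP//B3LYP-D3(BJ)/def2-SVP in the gas phase. The climb to the saddle point comes out as a 24.1 kcal/mol barrier in electronic energy above the complex of the two partners at ωB97M-V/def2-TZVP//B3LYP-D3(BJ)/def2-SVP in the gas phase. The blind forecast of 26.0 kcal/mol for the barrier in electronic energy above the complex of the two partners at ωB97M-V/def2-TZVP//B3LYP-D3(BJ)/def2-SVP in the gas phase was 1.9 kcal/mol too high, which counts as a hit.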